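When `C=CC=C` meets `C/C=C/C=O`, how high is the barrier on the endo path and on the exo path?

Let us begin with what the drawings tell us. In `C/[CH:6]=[CH:4]/C=O` the double bond runs between C6 and C4. C6 carries the methyl group, and C4 carries the aldehyde group. In `[CH2:8]=[CH:5][CH:2]=[CH2:7]` the chain runs C8, C5, C2, C7, and these four carbons carry hydrogens alone. C8 and C7 are its two ends.

Now join the two molecules. C8-C6 forms and C7-C4 forms, and these two new bonds close a ring of six atoms. C5-C2 rises to a double bond, while C8-C5, C2-C7 and C6-C4 each drop to a single bond. In the ring, the methyl group stands on C6 next to C8, and the aldehyde group stands on C4 next to C7.

The bonds are the same on both paths, and the paths go by their names, endo and exo. In both transition states the aldehyde's carbonyl group is s-cis to the reacting double bond beside it. As drawn, the endo path ends in `C[C@H]1CC=CC[C@@H]1C=O` and the exo path ends in `C[C@@H]1CC=CC[C@H]1C=O`, two stereoisomers of one ring. These are mirror images, and each path gives both.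

What would one expect from these structures alone? The forecaster reasoned that the aldehyde carbon would lie over C5 and C2 on the endo path and pick up a small extra orbital overlap there. The forecaster expected that the methyl group would lie over C5 and C2 on the exo path, with no orbital benefit and a mild contact with the hydrogens there. The forecaster thought that both effects would be small. The forecaster expected that the endo path would have the lower barrier.

Barriers are counted from the separated molecules; unless something else is named they are given in electronic energy, in the gas phase, at ωB97M-V/def2-TZVP//B3LYP-D3(BJ)/def2-SVP. Concerning the two barriers, the blind forecast that the endo path would have the lower barrier does not hold: the barrier in electronic energy above the separated molecules at ωB97M-V/def2-TZVP//B3LYP-D3(BJ)/def2-SVP in the gas phase on the exo path, 19.7 kcal/mol, and that on the endo path, 19.2 kcal/mol, are about the same.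

Now set the two paths against each other directly. Put as a gap, the barrier in electronic energy above the separated molecules at ωB97M-V/def2-TZVP//B3LYP-D3(BJ)/def2-SVP in the gas phase of the endo path and that of the exo path lie 0.5 kcal/mol apart, which counts as about the same. Asked for a verdict between the two, the endo path and the exo path lie too close to name a winner.

Next, follow each path on to its product. For the two stereoisomers of the ring, the reaction energy in electronic energy between the separate, relaxed molecules of the two sides at ωB97M-V/def2-TZVP//B3LYP-D3(BJ)/def2-SVP in the gas phase on the exo path, -42.2 kcal/mol, and that on the endo path, -42.2 kcal/mol, are about the same.

You will also want to look inside the two transition states, and a definition comes before anything else: the charges are IAO charges and the bond orders are of Wiberg's kind, in the IAO basis, at B3LYP-D3(BJ)/def2-SVP. With that in hand, compare the two structures. The two paths are about the same in the mean share of their change in bond order that the two forming bonds have made, the charge on C8, the charge on C7, the charge on C6, the charge on C4 and the synchronicity, all at the transition state. As for the position on the path, the transition state is early in both paths.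

That leaves the pair of forming bonds on each path, C8-C6 and C7-C4. Of these two, at the exo transition state, C8-C6 is further along than C7-C4. Of the same pair, at the endo transition state, C7-C4 is less advanced than C8-C6.

Beside all this comes a second pair of barriers for the same two transition states: the barrier in electronic energy above the separated molecules at B3LYP-D3(BJ)/def2-SVP in the gas phase on the exo path, 12.9 kcal/mol, and that on the endo path, 12.5 kcal/mol, are about the same.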